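`N#C[C@@H:3]1[C:4](=O)[CH:8]=[C:9]1Br`

Start with the four-membered ring and what hangs on it. C3 is a ring carbon carrying a cyano group and one hydrogen, and it is the one stereocentre in the molecule. On one side its neighbour is C4, the ring's ketone carbon; on the other side its neighbour is C9, which carries a bromine. C8 bears one hydrogen and sits between C4 and C9, and the ring double bond runs from C8 to C9. So the starting material is a cyclobutenone with the cyano group on the carbon next to the carbonyl and the bromine on the alkene carbon beside that one. The reaction as drawn is `N#C[C@@H:3]1[C:4](=O)[CH:8]=[C:9]1Br>>N#C/[CH:3]=[C:9](/Br)[CH:8]=[C:4]=O`.

Now read the two sides against each other. Nothing is added and nothing leaves: one molecule goes in, one comes out, and the product is an isomer of the starting material. The ring is gone on the right, and C4-C3 breaks. That is the one bond lost outright. C4 keeps its oxygen and becomes the central carbon of a ketene, with double bonds to oxygen and to C8. C4-C8 rises to a double bond, C9-C3 rises to a double bond, and C8-C9 drops to a single bond. What comes out is an open chain running from the cyano group through C3, C9 and C8 to the ketene end, with the bromine still on C9. C3 is a stereocentre on the left and a plain alkene carbon on the right. The C9-C3 double bond as drawn has the cyano group and the bromine on opposite sides.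

How high is the pass for breaking open this ring?

Each number in a solvent rests on single points at the gas-phase geometries, in electronic energy at B3LYP-D3(BJ)/def2-SVP, and is set against the gas phase; the barrier is counted from the minimum at the reactant end of the path; up to 0.5 kcal/mol counts as about the same. For this ring opening the calculation finds a barrier of 19.2 kcal/mol in the gas phase. With the conductor-like model, acetonitrile raises the barrier by 0.3 kcal/mol; toluene raises it by 0.2 kcal/mol: both count as about the same as in the gas phase. With SMD, acetonitrile raises the barrier by 0.7 kcal/mol; toluene raises it by 0.7 kcal/mol. The conductor-like model and SMD lie within 0.5 kcal/mol of each other in the barrier, for each solvent. By charge is meant the IAO charge. The labelled atoms are the ring carbons C3, C4, C8 and C9 as drawn in the reactant: C4-C3 breaks, C4-C8 and C9-C3 rise to double bonds, and C8-C9 drops to a single bond. At the transition state the labelled atoms bear 0.18 e more charge, signs aside, than at the reactant end of the path. In every 100 steps computed alike whose labelled atoms bear over 0.10 e more charge, signs aside, at the transition state, acetonitrile in the conductor-like model lowers the barrier in 64, raises it in 15 and leaves it about the same in 21: this step belongs to the 21 with about the same barrier; in SMD acetonitrile raises this step's barrier.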